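A: The forecaster could see the structures, the bonds that change, the level, the medium and what was asked. It saw no number of the calculation. The step as drawn: `S(c1nc(/[CH:11]=[N:8]\c2ccc(cc2)F)co1)C.[OH:4][C:1]([C@H]1[N:2]([C:10]2=[CH:3]CCCC2)CCC1)=O>>[NH:8](c1ccc(F)cc1)[C@@H:11](c1nc(oc1)SC)[C@@H:3]1CCCC/[C:10]1=[N+:2]1\[C@@H](CCC1)[C:1](=O)[O-:4]`.

B: What kind of step is it?

A: The change drawn is an addition of a proline enamine to an imine.

B: Read the drawing for me.

A: In the reactant, H4 sits on O4 of the acid group of the proline ring. C3 is the CH end of the ring double bond, and C10 carries N2. C11-C3 forms, N8-H4 forms and H4-O4 breaks. C11-N8 becomes single, C10-C3 becomes single, and N2-C10 turns into a double bond. In the product, N2 bears a positive charge and O4 a negative one.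

B: What did the forecaster make of the height of the step?

A: The forecaster pictured C3 attacking C11 while the acid handed H4 to N8 in one concerted act. It reasoned that the oxazole ring should make the imine more electrophilic. It reasoned that the enamine should be a strong donor. The forecaster argued that delivery of the proton within the reacting complex should avoid free charge separation. It also reasoned that nothing would stabilise the zwitterionic character in the gas phase. The barrier should mainly reflect bringing C3 and C11 together and reorganising the charge. From these points the forecaster inferred a figure for the barrier.

B: And the proton?

A: The forecaster reasoned that N8 should gain electron density as C11-C3 forms and should become strongly basic. It argued that an amide-like nitrogen anion would be very unfavourable without the transfer. The forecaster thought that the proton should sit near the centre of the line from O4 to N8. It inferred a position slightly closer to N8, since the acid oxygen should be a weaker base than the developing amine nitrogen. From that position it guessed a length for each of the two bonds to H4.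

B: What stands behind the numbers?

A: The source of energies and coordinates is OrbMol v2, a neural network potential. Gas-phase electronic energy is meant, measured from the two partners' complex.

B: How high is the step?

A: The calculation arrives at a 16.0 kcal/mol barrier. The blind forecast of 10.0 kcal/mol for the barrier turned out 6.0 kcal/mol too low. The start is one located arrangement of the partners, in one conformer, which need not be the lowest.

B: And the energy of the whole step?

A: The step has a reaction energy of -7.3 kcal/mol, from one end of the path to the other.

B: What about the new carbon-carbon bond?

A: Its computed lengths are C11-C3 at 2.31 Å in the transition structure and C11-C3 at 1.56 Å at the end of the path.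

B: How far have the bonds changed at the saddle point?

A: The bond orders are Wiberg values, by GFN2-xTB. The three bonds that form or break show C11-C3 with a bond order of 0.27 at the saddle point, N8-H4 with a bond order of 0.65 and H4-O4 with a bond order of 0.23. The carbon and nitrogen framework shows C10-C3 with a bond order of 1.43, N2-C10 with a bond order of 1.32 and C11-N8 with a bond order of 1.45. The acid group shows O4-C1 with a bond order of 1.38.

B: Now the proton. What are the reference lengths for its two bonds?

A: The optimised structures have an H4-O4 separation of 0.99 Å at the path's start and N8-H4 at 1.02 Å at the product end.

B: And on the oxygen side of the saddle point?

A: The computed structure has an H4-O4 length of 1.41 Å at the transition state. The forecast of 1.28 Å for H4-O4 came out 0.13 Å too short.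

B: The nitrogen side?

A: There the calculation places N8-H4 at 1.12 Å at the transition state. The forecast of 1.24 Å for N8-H4 ended up 0.12 Å too long. The potential was fitted to ωB97M-V in def2-TZVPD. To match DFT on similar steps, the energy of the saddle point was lowered by three tenths of a kcal/mol. Electronic energies contain no zero-point energy, while a hydrogen moves in this step.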